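Exam question: for the step `FC(F)(F)/[CH:7]=[CH:4]/[CH:6]=[CH2:8].C[C:3]#[C:5]C#N>>C[C:3]1=[C:5](C#N)[C@@H:7](C(F)(F)F)[CH:4]=[CH:6][CH2:8]1`, how high is the barrier at each level of theory, and what does each change of level do to it?

The ring in which the bonds change is made of six atoms at the saddle point: C8, C6, C4 and C7 from the diene `[CH2:8]=[CH:6]/[CH:4]=[CH:7]/C(F)(F)F`, C3 and C5 from the alkyne `C[C:3]#[C:5]C#N`. C7 carries the trifluoromethyl group and C8 is the methylene end of the diene. C3 carries the methyl group and C5 the cyano group. The step drawn here, read from left to right, is a Diels-Alder reaction with an alkyne as the dienophile. As drawn, two bonds form, C8-C3 and C7-C5. C6-C4 rises to a double bond. C8-C6 drops to a single bond, and C4-C7 drops to a single bond. The triple bond C3-C5 ends as a double bond in the product `CC1=C(C#N)[C@@H](C(F)(F)F)C=CC1`.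

The saddle point and the minima on both sides were optimised at B3LYP-D3(BJ)/def2-SVP in the gas phase, and every other level here is a single point on those geometries. How high is the barrier at the level of the optimisation? What does each single point make of that number?

A note on the energies: what follows is electronic energy at B3LYP-D3(BJ)/def2-SVP in the gas phase, with each barrier counted from the separated molecules, wherever nothing else is named.

The shifts come ahead of the barriers. What does the first single point do? In electronic energy in the gas phase, the change from B3LYP-D3(BJ)/def2-SVP to B3LYP/6-31G(d)//B3LYP-D3(BJ)/def2-SVP raises the barrier, counted from the separated molecules, by 7.9 kcal/mol. And the second? In electronic energy in the gas phase, the change from B3LYP-D3(BJ)/def2-SVP to PBE0-D3(BJ)/def2-TZVP//B3LYP-D3(BJ)/def2-SVP raises the barrier, counted from the separated molecules, by 1.3 kcal/mol. The third brings its own shift: in electronic energy in the gas phase, the change from B3LYP-D3(BJ)/def2-SVP to M06-2X/def2-TZVP//B3LYP-D3(BJ)/def2-SVP raises the barrier, counted from the separated molecules, by 6.0 kcal/mol. The fourth closes the set: in electronic energy in the gas phase, the change from B3LYP-D3(BJ)/def2-SVP to ωB97X-D/6-311+G(d,p)//B3LYP-D3(BJ)/def2-SVP raises the barrier, counted from the separated molecules, by 6.4 kcal/mol.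

Now the barriers themselves, in the same order. The optimisation's own level opens the list with a 20.2 kcal/mol barrier at B3LYP-D3(BJ)/def2-SVP in the gas phase, in electronic energy, above the separated molecules. The first single point yields a 28.1 kcal/mol barrier at B3LYP/6-31G(d)//B3LYP-D3(BJ)/def2-SVP in the gas phase, in electronic energy, above the separated molecules. The second has a 21.5 kcal/mol barrier at PBE0-D3(BJ)/def2-TZVP//B3LYP-D3(BJ)/def2-SVP in the gas phase, in electronic energy, above the separated molecules. For the third, the calculation arrives at a 26.2 kcal/mol barrier at M06-2X/def2-TZVP//B3LYP-D3(BJ)/def2-SVP in the gas phase, in electronic energy, above the separated molecules. The fourth gives a 26.6 kcal/mol barrier at ωB97X-D/6-311+G(d,p)//B3LYP-D3(BJ)/def2-SVP in the gas phase, in electronic energy, above the separated molecules.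

What is the reaction energy of the step, level by level? The optimisation's own level assigns it a -62.1 kcal/mol reaction energy at B3LYP-D3(BJ)/def2-SVP in the gas phase, in electronic energy, between the separate, relaxed molecules of the two sides. The first single point yields a -52.6 kcal/mol reaction energy at B3LYP/6-31G(d)//B3LYP-D3(BJ)/def2-SVP in the gas phase, in electronic energy, between the separate, relaxed molecules of the two sides. The second has a -65.8 kcal/mol reaction energy at PBE0-D3(BJ)/def2-TZVP//B3LYP-D3(BJ)/def2-SVP in the gas phase, in electronic energy, between the separate, relaxed molecules of the two sides. The third gives a -59.6 kcal/mol reaction energy at M06-2X/def2-TZVP//B3LYP-D3(BJ)/def2-SVP in the gas phase, in electronic energy, between the separate, relaxed molecules of the two sides. The fourth ends the list with a -63.2 kcal/mol reaction energy at ωB97X-D/6-311+G(d,p)//B3LYP-D3(BJ)/def2-SVP in the gas phase, in electronic energy, between the separate, relaxed molecules of the two sides.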